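Begin with the drawing and trust nothing beyond it: `c1c(Cl)c(C(=O)n2n[c:1]c(N(C[CH:4]=[CH2:9])C(=O)c3c4C[C@H](C(C)(C)C)CCc4on3)c2)c(cc1Cl)Cl>>CC(C)(C)[C@@H]1CCc2c(C1)c(C(=O)N1c3cn(C(=O)c4c(cc(cc4Cl)Cl)Cl)n[c:1]3[CH2:9][CH:4]C1)no2`. C1 is a carbon of a five-membered ring with two adjacent nitrogens; it carries no hydrogen and bears the unpaired electron. One neighbour of C1 is a ring nitrogen. The other is the ring carbon that holds the amide nitrogen. The second ring nitrogen carries a trichlorobenzoyl group. The amide nitrogen also bears the allyl group, whose methylene links it to C4, and C4 is double-bonded to the terminal carbon C9.

Which bonds have to change? C9-C1 forms, and C9-C4 turns into a single bond. In the product, C9 is a methylene between C4 and C1, and the unpaired electron sits on C4. As drawn, the step is an attack of an aryl radical on an allyl group that closes a six-membered ring.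

What has to be known next? How close do C9 and C1 stand at the transition state, and how much has C9-C4 changed there? The transition state shows C9-C1 at 2.36 Å at the saddle and a C9-C4 distance of 1.34 Å in the transition structure. That second number needs a reference, and the computation gives C9-C4 measuring 1.32 Å at the path's reactant end. And the other side of the step? The optimised structure shows C9-C1 at 1.49 Å at the path's end and a C9-C4 distance of 1.49 Å at the path's product end.

Only now comes the energy, and a convention is owed: the scale is gas-phase free energy (298 K and 1 atm, low modes after Grimme), from the path's first minimum. OrbMol v2 (a neural network potential) provided the coordinates and energies. How high is the climb? The step needs a 4.5 kcal/mol barrier. And what separates the two sides? For the whole step, the calculation reports a -42.7 kcal/mol reaction energy, between the two end minima. The barrier belongs to one starting conformer. The potential approximates ωB97M-V/def2-TZVPD.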